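`FC(F)(F)O[C:9]1=[C:4](Cl)[C:1](=[O:5])[C:10](=[O:2])[O:7]1>>[O+:2]#[C-:10].FC(F)(F)O[C:9](=[O:7])[C:4](Cl)=[C:1]=[O:5]`

`CC(C)[C:9]1=[C:4](Cl)[C:1](=[O:5])[C:10](=[O:2])[O:7]1>>CC(C)[C:9]([C:4](Cl)=[C:1]=[O:5])=[O:7].[C-:10]#[O+:2]`

The two reactions drawn here belong to one class: read from left to right, each is a loss of carbon monoxide from a furan-2,3-dione to an alpha-oxoketene.

The single change between the two structures stands on C9: the trifluoromethoxy member bears a trifluoromethoxy group there, joined through its oxygen, and the isopropyl member an isopropyl group, joined through its central carbon. Everything else in the two reactants is the same. Each reactant is a five-membered ring of one oxygen and four carbons. Around that ring, O7 is bonded to C9 and C10; C9 is doubly bonded to C4; C4 carries a chlorine and is bonded to C1; C1 carries the ketone oxygen O5 and is bonded to C10; C10 carries the carbonyl oxygen O2. In both members no bond forms and two bonds break, O7-C10 and C10-C1. In the open chain that remains, O7-C9 rises to a double bond, C1-C4 rises to a double bond, and C4-C9 drops to a single bond; in the fragment that leaves, C10-O2 rises to a triple bond. C9, the carrier of the varied group, belongs to neither breaking bond; it is the neighbour of O7, one end of O7-C10. C10 and O2 make up the product carbon monoxide; the other product is an alpha-oxoketene in which C4 bears the chlorine and is joined to the ketene carbon C1 and to the carbonyl carbon C9, which keeps the varied group.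

For either member a barrier is the height above the reactant at its lowest located minimum; both media use one set of geometries, optimised in the gas phase; a gap is called only where it is larger than 1.0 kcal/mol; electronic energy and the level B3LYP-D3(BJ)/def2-SVP apply to every barrier here. In the gas phase one finds a barrier of 17.9 kcal/mol for the trifluoromethoxy member and of 30.7 kcal/mol for the isopropyl member; the trifluoromethoxy member's is the lower by 12.8 kcal/mol. In a conductor-like polarizable continuum model of toluene the calculation gives 18.9 kcal/mol for the trifluoromethoxy member and 32.6 kcal/mol for the isopropyl member: the two lie 13.7 kcal/mol apart, and the trifluoromethoxy member has the lower barrier. Between the gas phase and the conductor-like model of toluene the two barriers move by +1.0 kcal/mol (the trifluoromethoxy member) and +1.9 kcal/mol (the isopropyl member); with its sign, as the isopropyl member's barrier less the trifluoromethoxy member's, the gap reads +12.8 kcal/mol and then +13.7 kcal/mol: a move of 0.9 kcal/mol. Across 345 counted pairs of 238 reactions in this class, a single barrier moves by a median of 1.6 kcal/mol, the gap of a pair by a median of 0.2 kcal/mol, signs left aside; eight of ten gaps stay within 0.5 kcal/mol; among the 196 pairs with a called gap in the gas phase the order is the same in the conductor-like model of toluene for 185, the other way round for none and too close to call for 11; the count takes in this pair too. Where a further pair of the class comes in, the gap in the gas phase carries over to the conductor-like model of toluene as it is, within 0.5 kcal/mol in eight cases of ten; the barriers themselves move at least twice as far: 1.6 kcal/mol in the median against 0.2 kcal/mol; these numbers leave aside how near the continuum model comes to the truth. Here the gap moves by 0.9 kcal/mol, which is beyond the allowance of 0.5 kcal/mol; and the order stands: the lower barrier is the trifluoromethoxy member's in the gas phase and in the conductor-like model of toluene.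

How often such an estimate holds was counted on some computed cases of the class; for further cases it may hold less often.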